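`c1(ccc(cc1)F)-c1n[cH:4][c:1](s1)[NH:3][C:6]([CH2:2]CCN1CCCCC1)=[O:5]`

The connections stay the same on both sides of this step, and that is the first thing to hold onto when you ask what it costs to turn this amide over. Here is the molecule, with a fluorophenyl ring on a thiazole, amide nitrogen N3 on thiazole carbon C1, and a chain running from carbonyl carbon C6 through C2 to a piperidine nitrogen: `c1(ccc(cc1)F)-c1n[cH:4][c:1](s1)[NH:3][C:6]([CH2:2]CCN1CCCCC1)=[O:5]` The moving part is C6-N3. The step is a turn around the carbon-nitrogen bond in an N-aryl amide. At the outset C1 stands on the side of O5, and at the finish H3 does. Both geometries and energies come from the neural network potential OrbMol v2.

The forecaster had a note on the starting form, the drawing and the kind of step, and no number, and it read the axis as a secondary amide bond with partial double-bond character in the usual trans arrangement. It reasoned that the start drew strength from several sources: the thiazole lay nearly flat with the amide and shared the nitrogen lone pair with the carbonyl, ring sulfur could touch O5 attractively, and the piperidine nitrogen could fold back to accept a weak hydrogen bond from H3. At the end it pictured the cis amide, with the ring pushed against C2 and made to twist, at the cost of some conjugation, the sulfur contact and any folded hydrogen bond. It therefore placed the end above the start, by slightly more than for a plain anilide. For the saddle it saw the lone pair leaving the carbonyl's pi system and the nitrogen pyramidalising, and it judged that aryl substitution, already competing for that lone pair, brought the barrier below that of an alkyl amide. It reckoned that the electron-rich ring competed less than a strongly withdrawing aryl group would, and that the start's extra stabilisation added a little. It also took the axis to stretch towards single-bond length.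

Here is what the calculation found. Gas-phase electronic energy is meant, counted from the starting minimum. The path passes through a saddle point 18.5 kcal/mol above the start. The path was traced from one starting conformer. For the barrier the guess stood at 16.0 kcal/mol, 2.5 kcal/mol too low. Counted from the start, the final form is 3.4 kcal/mol higher, which leaves 15.1 kcal/mol for the reverse step. On end minus start the forecaster named 4.0 kcal/mol, which is 0.6 kcal/mol too high. OrbMol v2 imitates ωB97M-V with def2-TZVPD.

Turn now to the geometry, where you can follow the motion atom by atom. The torsion angle O5-C6-N3-H3 is about 170° at the outset, 60° at the top and about 5° at the finish. The torsion angle O5-C6-N3-C1 moves from about 10° at the outset to -64° at the top and to about 170° at the finish. C6-N3 comes to 1.46 Å at the top, against 1.37 Å at the outset and 1.38 Å at the finish. The guess for the axis at the saddle point, 1.43 Å, came out 0.03 Å too short. At the top the sum of the three bond angles at N3 comes to about 335°; it is 357° at the outset and 359° at the finish. At the top C6-O5 comes to 1.20 Å; it is 1.22 Å at the outset and 1.21 Å at the finish. C6-C2 keeps the value 1.51 Å from start to end. The departure from flat about N3-C1 is about 20° at the outset, about 60° at the top and about 90° at the finish, and the group joined through N3-C1 turns as well. At the top C1 and H3 straddle the carbonyl plane and lean toward O5. Just one of the two paths over the top was followed.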